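`CC(=O)O/[CH:6]=[CH:2]/[CH2:9][O:4][C:3](N(C)C)=[S:8]`

If one saddle point can be quoted as several different barriers, which number is the barrier of this step?

Start with the ring of six atoms in which the bonds change: S8, C3, O4, C9, C2 and C6. The reaction as drawn is `CC(=O)O/[CH:6]=[CH:2]/[CH2:9][O:4][C:3](N(C)C)=[S:8]>>CC(=O)O[C@H:6]([CH:2]=[CH2:9])[S:8][C:3](N(C)C)=[O:4]`. In the reactant, O4 is bonded to C3 and to C9, the methylene end of the chain. S8 is the doubly bonded sulfur on C3, which also bears the dimethylamino group. C6 bears the acetoxy group and is doubly bonded to C2. Reading across the arrow, S8-C6 forms and O4-C9 breaks. C3-O4 rises to a double bond and S8-C3 drops to a single bond. At the other end of the ring, C9-C2 rises to a double bond and C2-C6 drops to a single bond. At the saddle point the ring is a chair. As drawn, from left to right, this step is a [3,3] rearrangement of an O-allylic thiono compound to the S-allylic thiolo compound, drawn as one step.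

So there are three things to ask. How high is the saddle point above the reactant? How far does that number move with the kind of energy and with the level of theory? And where does the step end?

We need a reference for the first question. Here the level is ωB97M-V/def2-TZVP//B3LYP-D3(BJ)/def2-SVP in the gas phase, energies are told in electronic energy and a barrier is measured from the reactant at its lowest located minimum, save where something else is named. On that footing the calculation gives a 30.7 kcal/mol barrier in electronic energy above the reactant at its lowest located minimum at ωB97M-V/def2-TZVP//B3LYP-D3(BJ)/def2-SVP in the gas phase.

Now walk through the kinds of energy, one at a time. The next kind brings a 29.0 kcal/mol barrier in electronic energy with zero-point energy above the reactant at its lowest located minimum at ωB97M-V/def2-TZVP//B3LYP-D3(BJ)/def2-SVP in the gas phase. You can follow that step at the level of the geometries too: at B3LYP-D3(BJ)/def2-SVP in the gas phase, electronic energy with zero-point energy in place of electronic energy lowers the barrier, counted from the reactant at its lowest located minimum, by 1.7 kcal/mol. Then the step shows a 28.7 kcal/mol barrier in enthalpy above the reactant at its lowest located minimum at ωB97M-V/def2-TZVP//B3LYP-D3(BJ)/def2-SVP in the gas phase. Again, at the geometries' own level, at B3LYP-D3(BJ)/def2-SVP in the gas phase, enthalpy in place of electronic energy lowers the barrier, counted from the reactant at its lowest located minimum, by 2.0 kcal/mol. Free energy comes next, and here the step has a 30.8 kcal/mol barrier in free energy (harmonic, 1 atm) above the reactant at its lowest located minimum at ωB97M-V/def2-TZVP//B3LYP-D3(BJ)/def2-SVP in the gas phase. The matching comparison is this one: at B3LYP-D3(BJ)/def2-SVP in the gas phase, free energy (harmonic, 1 atm) in place of electronic energy moves the barrier, counted from the reactant at its lowest located minimum, by 0.1 kcal/mol: the two values count as about the same. A different treatment of the low modes yields a 29.9 kcal/mol barrier in free energy (low modes after Grimme, 1 atm) above the reactant at its lowest located minimum at ωB97M-V/def2-TZVP//B3LYP-D3(BJ)/def2-SVP in the gas phase.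

One term still needs a word. The standard state of a free energy names the reference at which each species is counted, a fixed pressure for a gas and a fixed concentration for a dissolved species. Changing that reference yields a 30.8 kcal/mol barrier in free energy (harmonic, 1 M) above the reactant at its lowest located minimum at ωB97M-V/def2-TZVP//B3LYP-D3(BJ)/def2-SVP in the gas phase. With the low modes treated after Grimme as well, the step has a 29.9 kcal/mol barrier in free energy (low modes after Grimme, 1 M) above the reactant at its lowest located minimum at ωB97M-V/def2-TZVP//B3LYP-D3(BJ)/def2-SVP in the gas phase.

Now leave the geometries alone and change the method that supplies the energy. Side by side, the barrier in electronic energy above the reactant at its lowest located minimum in the gas phase, always with the saddle point and the minima on both sides as optimised at B3LYP-D3(BJ)/def2-SVP, comes to 25.5 kcal/mol at B3LYP-D3(BJ)/def2-SVP, 27.2 kcal/mol at B3LYP/6-31G(d), 30.1 kcal/mol at ωB97X-D/6-311+G(d,p) and 30.7 kcal/mol at ωB97M-V/def2-TZVP. Each of these can also be set against the level of the geometries. For the first comparison, in electronic energy in the gas phase, the change from B3LYP-D3(BJ)/def2-SVP to B3LYP/6-31G(d)//B3LYP-D3(BJ)/def2-SVP raises the barrier, counted from the reactant at its lowest located minimum, by 1.7 kcal/mol. For the second, in electronic energy in the gas phase, the change from B3LYP-D3(BJ)/def2-SVP to ωB97X-D/6-311+G(d,p)//B3LYP-D3(BJ)/def2-SVP raises the barrier, counted from the reactant at its lowest located minimum, by 4.6 kcal/mol.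

And where does the step lead?

The geometries' own method reports a reaction energy of -7.1 kcal/mol in electronic energy between the minima at the two ends of the path at B3LYP-D3(BJ)/def2-SVP in the gas phase.

The step shows a reaction energy of -9.3 kcal/mol in electronic energy between the minima at the two ends of the path at ωB97M-V/def2-TZVP//B3LYP-D3(BJ)/def2-SVP in the gas phase.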